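In `CCC(=O)/[C:6](=[C:3](\C)[N-:5][N+:9]#[C:7]C)[CH3:1]>>CCC(=O)[C:6](/[C:3](C)=[N:5]\[N:9]=[CH:7]\C)=[CH2:1]`, the bond to be made is H1-C7 and the bond to be broken is H1-C1. The step drawn here, read from left to right, is a [1,6] shift of hydrogen from a methyl group, cis to the dipole on the far carbon of the vinyl group, to the nitrile carbon of an N-vinyl nitrile imine, giving an azine. This shift is one of two rival steps of this nitrile imine, and this calculation does not show it to beat the other, ring closure to a 4H-pyrazole. The molecule on the left, `C[C:7]#[N+:9][N-:5]/[C:3](C)=[C:6](\[CH3:1])C(=O)CC`, is an open-chain nitrile imine, neutral overall, with a formal plus charge on N9 and a formal minus charge on N5. Its N9-C7 link is drawn as a triple bond, and C7 carries a methyl group. The vinyl group consists of C3 and C6, with N5 attached at C3, and a second methyl group stands on C3. The far vinyl carbon, C6, bears a propanoyl group, which makes this molecule a ketone as well. H1 is one of the three hydrogens of the methyl carbon C1. The molecule on the right, `[CH2:1]=[C:6](C(=O)CC)/[C:3](C)=[N:5]\[N:9]=[CH:7]\C`, is an open-chain azine that is still a ketone and carries no formal charges. On this side, C7 bears the former H1 beside its methyl group, and C1 is a terminal methylene carbon with two hydrogens. Alongside the transfer of H1, the drawn bonds of the chain change: C1-C6 rises to a double bond, C6-C3 drops to a single bond, C3-N5 rises to a double bond, and N9-C7 drops from a triple to a double bond. Both reaction energies are differences between the reactant and the product, each at its lowest located minimum, product side less reactant side; the class is one in which one molecule becomes another; energies, geometries and harmonic frequencies alike come from B3LYP-D3(BJ)/def2-SVP, gas phase; for the free energies every species is an ideal gas at 1 atm and 298.15 K; the entropy term is minus the temperature times the change of entropy, product side less reactant side, a plus sign for entropy lost. The electronic reaction energy of this step, -19.1 kcal/mol, becomes -17.2 kcal/mol in free energy: the correction amounts to +1.9 kcal/mol. The correction splits into -0.4 kcal/mol from zero-point energy and thermal enthalpy and +2.3 kcal/mol from the entropy term. For the 17,607 computed steps of whatever class in which one molecule becomes another, the largest with 26 non-hydrogen atoms, the corrections have +0.1 kcal/mol as their median, and four in five of them lie from -1.6 kcal/mol to +3.1 kcal/mol; for a step whose class is not counted, that gives the rule by the count of molecules: the electronic reaction energy as it stands, margin 3.0 kcal/mol. Taken by itself, this class has 99 counted steps with a median correction of +1.4 kcal/mol, and +0.6 kcal/mol to +2.5 kcal/mol holds four in five; this step lies inside that range. Knowing the class sharpens the estimate: add 1.4 kcal/mol to the electronic reaction energy of a further step to reach the one in free energy, margin 1.1 kcal/mol, and at least four in five of the counted corrections lie that near the median; both margins are on the correction between the two kinds of energy, neither on the level's own error; this class's margin exceeds half of its median correction (1.1 kcal/mol against 1.4 kcal/mol): four in five counted steps are corrected the same way, by anything from +0.6 kcal/mol to +2.5 kcal/mol, so the class's rule gives the sign rather than the amount. On this step the rule by the count of molecules adds nothing: -19.1 kcal/mol against -17.2 kcal/mol computed, 1.9 kcal/mol apart, inside the count's margin of 3.0 kcal/mol. Worked with the class's median, -19.1 kcal/mol plus 1.4 kcal/mol comes to -17.7 kcal/mol, which lies 0.5 kcal/mol from the computed -17.2 kcal/mol, inside the class's margin of 1.1 kcal/mol; the nearer estimate is the class's. On the same geometries the more reliable ωB97M-V/def2-TZVP puts this step's electronic reaction energy about 8 kcal/mol lower than B3LYP-D3(BJ)/def2-SVP does, which would make it about -27 kcal/mol.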